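Start with what sits on the reacting atoms of `CC(=O)c1cccc(/[N:3]=[CH:5]/[CH:8]=[C:7](C)[CH3:6])c1`. N3 carries a benzene ring with an acetyl group meta to it, and N3 is double-bonded to C5. C5 holds one hydrogen and is joined to C8, which also holds one hydrogen. C8 is double-bonded to C7, and C7 carries two methyl groups, one of which is C6, the carbon that holds H6. C7 itself holds no hydrogen. As drawn, the benzene ring on N3 and C8 on C5 stand trans across the N3-C5 double bond. N3 holds no hydrogen in this molecule, and an unbroken chain of N3, C5, C8, C7 and C6 links the nitrogen to that methyl carbon. The acetyl group and the benzene ring carry no labels and stand outside this chain.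

The reaction as drawn is `CC(=O)c1cccc(/[N:3]=[CH:5]/[CH:8]=[C:7](C)[CH3:6])c1>>CC(=O)c1cccc([NH:3]/[CH:5]=[CH:8]\[C:7](C)=[CH2:6])c1`.

The step drawn here, read from left to right, is a [1,5] sigmatropic shift of hydrogen from a methyl group, cis to the imine carbon and facing the lone pair of nitrogen, to the nitrogen of a 1-azadiene, giving a dienamine.

The H6-C6 bond breaks and the H6-N3 bond forms. Along the chain, C5-N3 drops to a single bond, C8-C5 rises to a double bond, C7-C8 drops to a single bond, and C6-C7 rises to a double bond. In the product `[CH2:6]=[C:7](C)/[CH:8]=[CH:5]\[NH:3]c1cccc(C(C)=O)c1`, N3 bears the former H6 as its new atom, C6 is a methylene end on C7, and N3 and C7 stand cis across the new double bond between C5 and C8.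

The two barriers are taken from the reactant at its lowest located minimum; one level serves throughout, B3LYP-D3(BJ)/def2-SVP, for geometries and harmonic frequencies too; free energies are for an ideal gas at 1 atm, 298.15 K; in this class one molecule passes through the saddle point. Zero-point energy, thermal enthalpy and entropy all change on the way up; the first two changes, and minus the temperature times the third, make the electronic barrier a free energy of activation. In electronic energy the barrier is 25.5 kcal/mol, in free energy 23.5 kcal/mol: this step's correction comes to -2.0 kcal/mol. The median of the corrections over 193 counted steps of this class is -1.8 kcal/mol; between -2.2 kcal/mol and -1.2 kcal/mol lie four of five; the step told here lies inside that range. Expect a further step's barrier in free energy to be its electronic barrier less 1.8 kcal/mol, with a margin of 0.6 kcal/mol, as in at least four of five counted steps of the class. The rule's answer for this step is 23.7 kcal/mol, the calculated barrier 23.5 kcal/mol; they part by 0.2 kcal/mol: inside the margin.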